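Question: for the rearrangement of `[CH:2]#[C:9][C@H:1]([O:3][CH:7]=[CH2:4])c1ccc([N+](=O)[O-])cc1` to `O=CCC=C=Cc1ccc([N+](=O)[O-])cc1`, what does "the barrier" mean, and which numbers can carry that name?

Begin with the bonds. C4-C2 forms between the methylene end of the vinyl ether and the terminal carbon of the alkyne. O3-C1 breaks at the carbon that bears the nitrophenyl ring. Around these two events the drawn structures shift as well: C7-O3 rises to a double bond and gives the aldehyde, C1-C9 rises to a double bond, C4-C7 drops to a single bond, and the triple bond C9-C2 is drawn as a double bond in the product, so that C1, C9 and C2 make up an allene. With labels the step is `O=[N+]([O-])c1ccc([C@H:1]([C:9]#[CH:2])[O:3][CH:7]=[CH2:4])cc1>>O=[N+]([O-])c1ccc([CH:1]=[C:9]=[CH:2][CH2:4][CH:7]=[O:3])cc1`. At the transition state the reacting atoms form a ring of six atoms. There is one molecule on each side of the arrow and one saddle point between them.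

How high does that saddle point lie, in which kind of energy, and counted from where? A convention comes before any number: barriers are counted from the reactant at its lowest located minimum; unless something else is named they are given in electronic energy, in the gas phase, at ωB97M-V/def2-TZVP//B3LYP-D3(BJ)/def2-SVP.

In that convention the climb comes out as a 30.2 kcal/mol barrier in electronic energy above the reactant at its lowest located minimum at ωB97M-V/def2-TZVP//B3LYP-D3(BJ)/def2-SVP in the gas phase. What happens when the vibrations are brought in? As for the zero-point term, going from electronic energy to electronic energy with zero-point energy at B3LYP-D3(BJ)/def2-SVP in the gas phase lowers the barrier, counted from the reactant at its lowest located minimum, by 1.8 kcal/mol. At the thermal stage, going from electronic energy to enthalpy at B3LYP-D3(BJ)/def2-SVP in the gas phase lowers the barrier, counted from the reactant at its lowest located minimum, by 2.0 kcal/mol. The enthalpy version of the same saddle point is a 28.3 kcal/mol barrier in enthalpy above the reactant at its lowest located minimum at ωB97M-V/def2-TZVP//B3LYP-D3(BJ)/def2-SVP in the gas phase.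

What comes next is the quantity that enters a rate expression.

The free energy of activation is what the free energy of the saddle point structure exceeds that of the molecule from which the count begins.

With all modes taken as harmonic, the calculation finds a 28.9 kcal/mol barrier in free energy (harmonic, 1 atm) above the reactant at its lowest located minimum at ωB97M-V/def2-TZVP//B3LYP-D3(BJ)/def2-SVP in the gas phase. Does the standard state matter for this step? At the other standard state the value is a 28.9 kcal/mol barrier in free energy (harmonic, 1 M) above the reactant at its lowest located minimum at ωB97M-V/def2-TZVP//B3LYP-D3(BJ)/def2-SVP in the gas phase.

From where is the count taken? The path that leads back from the saddle point ends in a minimum of its own, and from there the computed value is a 29.5 kcal/mol barrier in electronic energy above the minimum at the reactant end of the path at ωB97M-V/def2-TZVP//B3LYP-D3(BJ)/def2-SVP in the gas phase.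

What remains is the treatment of the low modes, and with it the same saddle point shows a 28.8 kcal/mol barrier in free energy (low modes after Grimme, 1 atm) above the reactant at its lowest located minimum at ωB97M-V/def2-TZVP//B3LYP-D3(BJ)/def2-SVP in the gas phase.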